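`FC(F)(F)[C:2](=[CH2:1])[N-:8][N+:4]#[C:6]c1cccc(Cl)c1`

How much does the barrier to this ring closure care about the group on C6? The 3-chlorophenyl member runs as `FC(F)(F)[C:2](=[CH2:1])[N-:8][N+:4]#[C:6]c1cccc(Cl)c1>>FC(F)(F)[C:2]1=[N:8][N:4]=[C:6](c2cccc(Cl)c2)[CH2:1]1`, and the cyclopentyl member runs as `FC(F)(F)[C:2](=[CH2:1])[N-:8][N+:4]#[C:6]C1CCCC1>>FC(F)(F)[C:2]1=[N:8][N:4]=[C:6](C2CCCC2)[CH2:1]1`. Both start as an open chain. A methylene end, C1, sits on C2, and C2 also carries the trifluoromethyl group and N8. N8 bears the negative formal charge and is joined to N4, which bears the positive one, and N4 is triple-bonded to C6. The new bond is C6-C1. In the same step C2-C1 drops to a single bond, N4-C6 drops to a double bond and N8-C2 rises to a double bond. The drawn product holds a five-membered ring.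

The 3-chlorophenyl group gives way to a cyclopentyl group, and nothing else differs. The group sits directly on C6, an atom that gains a bond in this step. Does the barrier respond? Does the new bond stand at a different stage at the transition state? What charge does C6 carry there? Where does each member end up?

Energies come into it here: here the level is ωB97M-V/def2-TZVP//B3LYP-D3(BJ)/def2-SVP in the gas phase, energies are told in electronic energy and a barrier is measured from the minimum at the reactant end of the path, save where something else is named. Across the swap, from the 3-chlorophenyl member to the cyclopentyl member the barrier in electronic energy above the minimum at the reactant end of the path at ωB97M-V/def2-TZVP//B3LYP-D3(BJ)/def2-SVP in the gas phase goes up by 1.4 kcal/mol, from 15.6 kcal/mol to 17.0 kcal/mol.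

Now to the two transition states. For what follows, the charges are IAO charges and the bond orders are of Wiberg's kind, in the IAO basis, at B3LYP-D3(BJ)/def2-SVP. In the calculation, the transition state is early in both members. How far has C6-C1 come in each member, and what charge does its other end, C1, hold? The two members are about the same in the share of its change in bond order that C6-C1 has made and the charge on C1, all at the transition state.

The next atom to look at is C6, the one bearing the group. At this atom, the charge on C6 at the transition state of the cyclopentyl member, 0.10 e, is more positive than that at the transition state of the 3-chlorophenyl member, 0.07 e.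

Where does each step finish? The reaction energy in electronic energy between the minima at the two ends of the path at ωB97M-V/def2-TZVP//B3LYP-D3(BJ)/def2-SVP in the gas phase for the cyclopentyl member, -45.1 kcal/mol, is higher than that for the 3-chlorophenyl member, -48.1 kcal/mol.

One more look at the barriers: the 3-chlorophenyl member has a 19.3 kcal/mol barrier in electronic energy above the minimum at the reactant end of the path at B3LYP-D3(BJ)/def2-SVP in the gas phase for the 3-chlorophenyl member. The cyclopentyl member has a 20.2 kcal/mol barrier in electronic energy above the minimum at the reactant end of the path at B3LYP-D3(BJ)/def2-SVP in the gas phase for the cyclopentyl member.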